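`[N-:4]=[N+:6]=[O:8].C=CC[CH:5]=[CH2:9]>>C=CC[C@@H:5]1[N:4]=[N:6][O:8][CH2:9]1`

`[N-:4]=[N+:6]=[O:8].C1CC1[CH:5]=[CH2:9]>>C1CC1[C@@H:5]1[N:4]=[N:6][O:8][CH2:9]1`

Taken from left to right as drawn, the one reaction is a 1,3-dipolar cycloaddition of nitrous oxide to an alkene and so is the other.

In both the allyl member and the cyclopropyl member, the left-hand side holds nitrous oxide, the open chain of N4, N6 and O8 with a formal negative charge on N4 and a formal positive charge on N6. Beside it stands a separate alkene whose double bond joins C5 to the terminal methylene carbon C9. The right-hand side of each is one neutral molecule with a five-membered ring of C5, N4, N6, O8 and C9. Two bonds stand there that the left-hand side lacks: O8-C9 and N4-C5. The C9-C5 double bond drops to a single bond, the O8-N6 double bond drops to a single bond, and the formal charges are gone. The one changed group sits on C5, an atom whose bonds change: the allyl group in the allyl member, the cyclopropyl group in the cyclopropyl member. On the left-hand side C5 is an alkene carbon, on the right-hand side a ring carbon bonded to N4 and C9.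

In the solvent model no structure is relaxed again: reactants and products stand as optimised in the gas phase; the reaction energies compared are electronic ones, from the single level B3LYP-D3(BJ)/def2-SVP; a difference of 1.0 kcal/mol or less is too close to call; above that, the lower reaction energy is the more negative or less positive one; right-hand side less left-hand side, taken between the separate, relaxed molecules of the two sides: that is either member's reaction energy.

The allyl member has a reaction energy of -9.1 kcal/mol in the gas phase, the cyclopropyl member one of -6.8 kcal/mol; the allyl member's reaction energy is the lower of the two, by 2.3 kcal/mol.

In a conductor-like polarizable continuum model of toluene, -10.5 kcal/mol is computed as the reaction energy of the allyl member, -7.8 kcal/mol as that of the cyclopropyl member, so that the allyl member lies 2.7 kcal/mol lower.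

The cyclopropyl member's reaction energy less the allyl member's equals the energy of an exchange on paper, in which the cyclopropyl member's reaction runs forwards and the allyl member's backwards.

As the medium changes, the allyl member's reaction energy shifts by -1.4 kcal/mol, the cyclopropyl member's by -1.0 kcal/mol; the difference between the two changes by 0.4 kcal/mol, from +2.3 kcal/mol to +2.7 kcal/mol.

In this class, where 104 pairs of 119 reactions are counted, this change of medium shifts a reaction energy by 0.9 kcal/mol and the difference within a pair by 0.3 kcal/mol, median sizes; in eight pairs out of ten the difference changes by at most 0.6 kcal/mol; 76 pairs can be ranked in the gas phase, and in the conductor-like model of toluene the ranking is unchanged in 68, reversed in none and lost, as too close, in 8; this pair was itself counted.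

For one more pair from the class, the difference in the gas phase serves as the estimate in the conductor-like model of toluene, to within 0.6 kcal/mol eight times out of ten; the lower member stays the lower in 68 of 76 pairs that can be ranked; for a single reaction energy the median shift is 0.9 kcal/mol, two times the difference's 0.3 kcal/mol or more; whether the continuum model is right in itself, these counts do not say.

Carried over unchanged, this pair's difference would be off by 0.4 kcal/mol, within the 0.6 kcal/mol allowed; and the allyl member keeps the lower reaction energy from the gas phase to the conductor-like model of toluene.

How often such an estimate holds was counted on some computed cases of the class; for further cases it may hold less often.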